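`C[C:5]1=[CH:1]CC[CH:9]=[CH:6]1.N#C[C:2]#[C:8]C#N>>C[C:5]1=[CH:6][C@@H:9]2CC[C@H:1]1[C:2](C#N)=[C:8]2C#N`

`Cl[C:5]1=[CH:1]CC[CH:9]=[CH:6]1.N#C[C:2]#[C:8]C#N>>N#C[C:2]1=[C:8](C#N)[C@@H:9]2CC[C@H:1]1[C:5](Cl)=[CH:6]2`

One class holds both reactions shown: taken from left to right as drawn, either one is a Diels-Alder reaction with an alkyne as the dienophile.

In the methyl member and the chloro member alike, the left-hand side holds two molecules: a six-membered ring and an alkyne. The ring carries double bonds at C1-C5 and C6-C9, with the single bond C5-C6 between them, and two methylene groups complete it between C1 and C9. The alkyne has the triple bond C2-C8, and C2 and C8 each bear a cyano group. The right-hand side of each reaction holds one bicyclic molecule, in which C1 and C9 are bridgeheads linked by three bridges of two atoms each. Two bonds exist there that the left-hand side lacks: C1-C2 forms and C9-C8 forms. C5-C6 rises to a double bond. C1-C5 drops to a single bond, C6-C9 drops to a single bond, and C2-C8 drops to a double bond. One group is changed: C5 bears a methyl group in the methyl member and a chloro group in the chloro member, on both sides of the reaction. That group therefore stands on an atom whose bonds change, as C5 is an end of C1-C5 and of C5-C6. It also stands next to C1, which gains the new bond to C2, while C6 separates C5 from C9, which gains the new bond to C8.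

In the solvent model no structure is relaxed again: reactants and products stand as optimised in the gas phase; the four reaction energies are electronic energies, computed at B3LYP-D3(BJ)/def2-SVP; a reaction energy is, for both members, the difference between the separate, relaxed molecules of the two sides, left-hand side subtracted from right-hand side; lower means more negative or less positive, and a lower member is named only where the two differ by more than 1.0 kcal/mol. In the gas phase the reaction energy of the methyl member is -57.7 kcal/mol and that of the chloro member -55.2 kcal/mol, so that the methyl member lies 2.5 kcal/mol lower. In a conductor-like polarizable continuum model of acetonitrile the methyl member shows a reaction energy of -61.3 kcal/mol, the chloro member one of -58.4 kcal/mol; the two differ by 2.9 kcal/mol, with the methyl member the lower. The difference, the chloro member's reaction energy less the methyl member's, is what a formal exchange would cost or give: the chloro member's reaction forwards together with the methyl member's backwards. The step from the gas phase to the conductor-like model of acetonitrile changes the reaction energy of the methyl member by -3.6 kcal/mol and that of the chloro member by -3.2 kcal/mol: the difference goes from +2.5 kcal/mol to +2.9 kcal/mol, a change of 0.4 kcal/mol. In this class, where 67 pairs of 89 reactions are counted, a pair's difference changes by a median of 0.4 kcal/mol, against 1.1 kcal/mol for a reaction energy alone, both as sizes; in eight pairs out of ten the change is 0.9 kcal/mol or less; 53 pairs can be ranked in the gas phase, and in the conductor-like model of acetonitrile the ranking is unchanged in 46, reversed in none and lost, as too close, in 7; that count includes this pair. If the pair is a new one of this class, no correction is applied: the difference in the gas phase is taken over in the conductor-like model of acetonitrile, and eight times out of ten that misses by 0.9 kcal/mol or less; in 46 of the 53 ranked pairs the lower member stays the same; for a single reaction energy the median shift is 1.1 kcal/mol, two times the difference's 0.4 kcal/mol or more; the accuracy of the continuum model is not what these counts test. Carried over unchanged, this pair's difference would be off by 0.4 kcal/mol, within the 0.9 kcal/mol allowed; in the gas phase as in the conductor-like model of acetonitrile, the lower reaction energy belongs to the methyl member.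

How often such an estimate holds was counted on some computed cases of the class; for further cases it may hold less often.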